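Draw the two dienes side by side and the difference sits at one end. In the hydrogen member, `[CH2:8]=[CH:7][CH:2]=[CH2:3]`, C8 is a bare methylene end. In the acetyl member, `[CH2:3]=[CH:2]/[CH:7]=[CH:8]/C(C)=O`, the same C8 carries an acetyl group, and the rest of the diene is unchanged. Both meet the same partner, `C[N:6]=[O:4]`, whose N6 bears a methyl group and is doubly bonded to O4. C8-N6 forms at one end of the diene and C3-O4 forms at the other, and the reacting atoms form a ring of six atoms in an exo transition state. The acetyl group stands directly on an atom that gains a bond.

The forecaster reasoned that the cycloaddition would run mainly on electron flow from the diene into the nitroso group. It reasoned that a carbonyl on C8 would pull electron density out of the diene and weaken that flow. The forecaster expected a further penalty from the acetyl group losing part of its conjugation as C8 became tetrahedral. With a bare methylene end, the hydrogen member should meet nothing opposing that flow. The forecaster expected the hydrogen member to have the lower barrier by a clear gap.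

Barriers are counted from the separated molecules; unless something else is named they are given in electronic energy, in the gas phase, at ωB97M-V/def2-TZVP//B3LYP-D3(BJ)/def2-SVP. The blind forecast that the hydrogen member would have the lower barrier does not hold: the barrier in electronic energy above the separated molecules at ωB97M-V/def2-TZVP//B3LYP-D3(BJ)/def2-SVP in the gas phase for the hydrogen member, 21.9 kcal/mol, is higher than that for the acetyl member, 20.3 kcal/mol. On the size of the gap, the blind forecast of 3.0 kcal/mol for the gap by which the hydrogen member would lie below the other, both barriers taken in electronic energy above the separated molecules at ωB97M-V/def2-TZVP//B3LYP-D3(BJ)/def2-SVP in the gas phase, came out 4.6 kcal/mol too large. In the calculation, the barrier in electronic energy above the separated molecules at ωB97M-V/def2-TZVP//B3LYP-D3(BJ)/def2-SVP in the gas phase of the acetyl member lies 1.6 kcal/mol below that of the hydrogen member.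

Now to the two transition states, bond by bond. Charges are IAO charges and bond orders are Wiberg bond orders in the IAO basis, at B3LYP-D3(BJ)/def2-SVP. The acetyl group stands on C8. The next bond to ask about is C8-N6. The two members are about the same in the share of its change in bond order that C8-N6 has made and the charge on O4, all at the transition state. The bond at the other end of the diene is C3-O4. The share of its change in bond order that C3-O4 has made at the transition state of the hydrogen member, 28%, is smaller than that at the transition state of the acetyl member, 43%. Within each member, C8-N6 is further along than C3-O4 at the transition state of the hydrogen member, while at the transition state of the acetyl member, C8-N6 and C3-O4 are about equally far along.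

The step ends at the ring products, `CN1CC=CCO1` and `CC(=O)[C@H]1C=CCON1C`, each with a six-membered ring. The reaction energy in electronic energy between the separate, relaxed molecules of the two sides at ωB97M-V/def2-TZVP//B3LYP-D3(BJ)/def2-SVP in the gas phase for the acetyl member, -32.3 kcal/mol, is higher than that for the hydrogen member, -35.2 kcal/mol.

Back at the transition state, look at the two carbon ends of the diene. The charge on C8 at the transition state of the hydrogen member, -0.22 e, is more negative than that at the transition state of the acetyl member, -0.14 e, and the charge on C3 at the transition state of the hydrogen member, -0.24 e, is more negative than that at the transition state of the acetyl member, -0.18 e. On the nitrogen of the partner, the charge on N6 at the transition state of the acetyl member, 0.01 e, is more negative than that at the transition state of the hydrogen member, 0.06 e. Does the charge on N6 at the transition state go along with the barrier here?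

In this pair the lower barrier in electronic energy above the separated molecules at ωB97M-V/def2-TZVP//B3LYP-D3(BJ)/def2-SVP in the gas phase goes with the less positive charge on N6 at the transition state.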